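Which groups sit on the reacting atoms? Take the step as drawn: `C[Si](C)(C)[C:6](=[CH2:1])[N-:3][N+:2]#[C:4]C>>C[Si](C)(C)[C:6]1=[N:3][N:2]=[C:4](C)[CH2:1]1`. As drawn, from left to right, this step is a 1,5-electrocyclisation of an N-vinyl nitrile imine. Start with the left-hand molecule. C6 carries a trimethylsilyl group and is joined by a double bond to C1, a methylene end. C6 is also bonded to N3, which bears the formal negative charge. N3 is bonded to N2, the atom with the formal positive charge, and N2 is tied to C4 by a triple bond. What sits on C4? A methyl group. You are looking at an open chain, its two ends C1 and C4 unbonded to each other. Now the right-hand molecule. It bears no formal charges, and it is a five-membered ring of three carbons and two neighbouring nitrogens. Which bond is new? C4-C1 forms, and no bond breaks. Where are the multiple bonds now? C6-C1 drops to a single bond, N3-C6 rises to a double bond, and C4-N2, drawn triple on the left, is drawn double on the right. One set of geometries, optimised at B3LYP-D3(BJ)/def2-SVP, serves both levels; each reaction energy is taken between the reactant and the product, each at its lowest located minimum; the comparison is of electronic energies in the gas phase. This step's reaction energy reads -38.9 kcal/mol at B3LYP/def2-SVP and -39.8 kcal/mol at B3LYP-D3(BJ)/def2-SVP: a shift of -0.9 kcal/mol. For this class (133 counted steps), the median shift is -1.5 kcal/mol and eight of ten fall between -2.1 kcal/mol and -0.7 kcal/mol; this step, one of those counted, lies inside that span. As to a further step of the class, the estimate of the reaction energy at B3LYP-D3(BJ)/def2-SVP is the value at B3LYP/def2-SVP less 1.5 kcal/mol, give or take 0.8 kcal/mol (how far that span reaches from its median); what the margin covers is the shift's spread among the counted steps, not the error of either level. Applied to this step, the rule turns -38.9 kcal/mol into -40.4 kcal/mol (less 1.5 kcal/mol), where B3LYP-D3(BJ)/def2-SVP gives -39.8 kcal/mol; the two values lie 0.6 kcal/mol apart, inside the margin. This step's reaction energy is better taken from ωB97M-V/def2-TZVP, which on the same geometries gives -51.1 kcal/mol.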